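Notes to self on the imine plus ketoamide step. What the forecaster could see: the drawn structures, the list of bonds that change, the method and the medium. What it could not see: any length, bond order, charge or energy from the calculation.

The structures come before anything else. The whole step is `[H]/[N:8]=[CH:9]\C.C[C:1](=O)[C:6](N)=O>>C[C:1](=O)[NH:8][C@@H:9](C)[C:6](N)=O`, and partner A is `C[C:1](=O)[C:6](N)=O`, which bears C1 and C6, and partner B is `[H]/[N:8]=[CH:9]\C`, which bears N8 and C9. In partner A the two carbonyl carbons C1 and C6 are joined directly; C1 carries a methyl group, C6 an amino group. In partner B the nitrogen N8 is double-bonded to C9, which carries a methyl group. Reading reactants against product: C1-N8 forms, C6-C9 forms, C6-C1 breaks, and C9-N8 drops to a single bond. The net effect is that the N8 and C9 pair ends up between the two carbonyl carbons. The reacting atoms C1, C6, C9 and N8 make a ring of four atoms at the transition state.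

Now the forecast. The forecaster reasoned that the lone pair on N8 should attack C1 readily. It thought that the neighbouring amide carbonyl would make C1 a good target. The forecaster argued that the migrating carbon C6 could spread charge into its own carbonyl and amino groups while C6-C1 stretches. Against that, it expected a four-centre arrangement with a migrating acyl group to be costly, and it expected the carbon-carbon single bond to be hard to break. From this the forecaster concluded that the gas-phase barrier should exceed that of a plain polar addition. On the lengths, the forecaster pictured C6-C1 as only partly stretched at the saddle point, and it expected the new C6-C9 contact to be the longer of the two. The forecaster judged the step to be exothermic, so that the transition state should not sit toward the product side. Its guess for the position was central.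

On to the computed geometry. A convention for later: charges are IAO charges and bond orders are Wiberg bond orders in the IAO basis, at B3LYP-D3(BJ)/def2-SVP. The breaking bond starts with a C6-C1 distance of 1.55 Å at the reactant end of the path, and the optimised saddle point has a C6-C1 distance of 2.04 Å at the transition state. The forecast of 1.95 Å for C6-C1 was 0.09 Å too short, which counts as a hit. The migrating carbon is then located by a C6-C9 distance of 2.34 Å, on its way to a C6-C9 distance of 1.55 Å at the product end of the path. For that contact, the blind forecast of 2.25 Å for C6-C9 at the transition state was 0.09 Å too short, which counts as a hit. The third bond of the ring shows a C1-N8 distance of 1.56 Å.

How far has each bond come? In bond-order terms, C1-N8 has covered 61% of the way to its product bond order, C6-C1 has covered 55% of the way to its product bond order, and C6-C9 has covered 22% of the way to its product bond order. The imine bond appears as C9-N8 with a bond order of 1.37. As for sequence, along the path C1-N8 changes before C6-C9, and the path has a single stage. The overall measure of progress: the three forming and breaking bonds have made 46% of their change in bond order on average at the transition state. Where the saddle point lies on the path: the blind forecast that the transition state would be central holds: the transition state is central.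

Finally the energy, with its convention: energies are given in electronic energy at ωB97M-V/def2-TZVP//B3LYP-D3(BJ)/def2-SVP in the gas phase, unless something else is named, and a barrier is counted from the separated molecules. The calculation gives a barrier in electronic energy above the separated molecules at ωB97M-V/def2-TZVP//B3LYP-D3(BJ)/def2-SVP in the gas phase that comes to 52.9 kcal/mol. The blind forecast of 42.0 kcal/mol for the barrier in electronic energy above the separated molecules at ωB97M-V/def2-TZVP//B3LYP-D3(BJ)/def2-SVP in the gas phase was 10.9 kcal/mol too low.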